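`C[C:6]([CH:7]=[CH2:5])=[CH2:1].C[C:2]([N+](=O)[O-])=[CH2:3]`

One position varies in this series, the group on C6 of the diene, and five groups are tried there: methyl, fluoro, trifluoromethyl, chloro and cyano. The partner stays the same in every member: `[CH2:3]=[C:2](C)[N+](=O)[O-]`, an alkene in which C2 bears a methyl group and a nitro group and C3 is a methylene carbon. The methyl member serves as the template, `C[C:6]([CH:7]=[CH2:5])=[CH2:1].C[C:2]([N+](=O)[O-])=[CH2:3]>>C[C:6]1=[CH:7][CH2:5][C@@:2](C)([N+](=O)[O-])[CH2:3][CH2:1]1`.

The shared bond changes can be read off the drawn structures. Two bonds form, C5-C2 and C1-C3. The diene chain runs C5, C7, C6, C1, and both C5 and C1 are methylene carbons. C5-C7 drops to a single bond, and C6-C1 drops to a single bond as well. C7-C6 rises to a double bond. In the alkene, C2-C3 drops to a single bond. The reacting atoms form a ring of six atoms at the transition state. The product is a cyclohexene, for the methyl member `CC1=CC[C@@](C)([N+](=O)[O-])CC1`.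

Where does the varied group sit relative to the reacting atoms? C6 is an inner carbon of the diene, directly bonded to C1 and to C7. The group is thus two bonds away from C1, the diene carbon of C1-C3, and three bonds away from C5, the diene carbon of the other new bond. In the product it stands on the ring double bond, across the ring from the quaternary carbon C2. As drawn, the members fall into three groups. In `[CH2:5]=[CH:7][C:6](=[CH2:1])F` and `[CH2:5]=[CH:7][C:6](=[CH2:1])Cl` a halogen atom is attached to C6. In `C=CC(=C)C` and `C=CC(=C)C(F)(F)F` the attached atom is a tetrahedral carbon, carrying hydrogens in one and fluorines in the other. In `C=CC(=C)C#N` the attached carbon is part of a triple bond to nitrogen.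

How high is the barrier, and how does it respond to the group on C6? A convention is needed before any energy is quoted: unless something else is named, an energy here is an electronic energy at ωB97M-V/def2-TZVP on geometries from B3LYP-D3(BJ)/def2-SVP in the gas phase, and a barrier is counted from the separated molecules. Each member's transition state is the exo one; the endo paths are not compared here. Starting with the two members whose groups differ in the attached atom, the barrier in electronic energy above the separated molecules at ωB97M-V/def2-TZVP//B3LYP-D3(BJ)/def2-SVP in the gas phase for the methyl member, 18.0 kcal/mol, and that for the fluoro member, 18.4 kcal/mol, are about the same. Going on from fluorine on C6 to three fluorines one carbon away, the barrier in electronic energy above the separated molecules at ωB97M-V/def2-TZVP//B3LYP-D3(BJ)/def2-SVP in the gas phase for the trifluoromethyl member, 16.1 kcal/mol, is lower than that for the fluoro member, 18.4 kcal/mol. For the remaining pair, the barrier in electronic energy above the separated molecules at ωB97M-V/def2-TZVP//B3LYP-D3(BJ)/def2-SVP in the gas phase for the chloro member, 17.3 kcal/mol, and that for the cyano member, 17.5 kcal/mol, are about the same. Over all five members the calculation finds a range of 2.3 kcal/mol between the lowest and the highest value of the barrier in electronic energy above the separated molecules at ωB97M-V/def2-TZVP//B3LYP-D3(BJ)/def2-SVP in the gas phase in the series.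

Which other quantity changes from member to member? The reaction energy comes next, and here the members stand in rising order of the reaction energy in electronic energy between the separate, relaxed molecules of the two sides at ωB97M-V/def2-TZVP//B3LYP-D3(BJ)/def2-SVP in the gas phase: the trifluoromethyl member, -52.6 kcal/mol; the chloro member, -50.7 kcal/mol, and the cyano member, -50.7 kcal/mol, and the methyl member, -50.4 kcal/mol, and the fluoro member, -49.8 kcal/mol, about the same.

The geometry of the saddle point is the following question. The two new bonds are not equivalent as drawn: C5-C2 reaches the fully substituted alkene carbon, C1-C3 the methylene carbon. How do their lengths compare in the methyl member? In the optimised structure, C5-C2 at the transition state of the methyl member, 2.51 Å, is longer than C1-C3, 2.08 Å. The fluoro member has 2.53 Å for C5-C2 and 2.07 Å for C1-C3 at the transition state of the fluoro member. The trifluoromethyl member has 2.48 Å for C5-C2 and 2.09 Å for C1-C3 at the transition state of the trifluoromethyl member. The chloro member has 2.53 Å for C5-C2 and 2.07 Å for C1-C3 at the transition state of the chloro member, and for the cyano group C5-C2 at the transition state of the cyano member, 2.56 Å, is longer than C1-C3, 2.07 Å.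

How far have the two bonds come in terms of bond order? For this, the bond orders are of Wiberg's kind, in the IAO basis, at B3LYP-D3(BJ)/def2-SVP. In the methyl case C5-C2 has covered 22% of the way to its product bond order at the transition state of the methyl member, while C1-C3 has covered 45% of the way to its product bond order. With the trifluoromethyl group on C6, C5-C2 has covered 24% of the way to its product bond order at the transition state of the trifluoromethyl member and C1-C3 has covered 43% of the way to its product bond order. With the cyano group, C5-C2 has covered 21% of the way to its product bond order at the transition state of the cyano member and C1-C3 has covered 44% of the way to its product bond order. For the two halogen members, at the transition state of the fluoro member, C1-C3 is further along than C5-C2, and at the transition state of the chloro member, C1-C3 is further along than C5-C2. As for the place of the saddle point along the path, the transition state is early in all five members.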